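`c1ccc(C/[N:9]=[CH:3]/[CH:1]=[CH:5]\[CH3:2])cc1>>c1ccc(C[NH:9]/[CH:3]=[CH:1]\[CH:5]=[CH2:2])cc1`

`Cc1ccc(/[N:9]=[CH:3]/[CH:1]=[CH:5]\[CH3:2])cc1>>Cc1ccc([NH:9]/[CH:3]=[CH:1]\[CH:5]=[CH2:2])cc1`

Each of the two reactions drawn here, read from left to right, is a [1,5] sigmatropic shift of hydrogen from a methyl group, cis to the imine carbon and facing the lone pair of nitrogen, to the nitrogen of a 1-azadiene, giving a dienamine.

Same in both: the chain and the atoms that react. Each reactant is an open-chain imine, with the methyl carbon C2 bonded to C5, C5 double-bonded to C1, C1 bonded to C3, and C3 double-bonded to N9. H2 is one of the hydrogens on C2. It moves over to N9: H2-N9 forms and H2-C2 breaks. Along the chain, C2-C5 rises to a double bond and C1-C3 rises to a double bond, while C5-C1 drops to a single bond and C3-N9 drops to a single bond.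

The one thing changed is the group on N9. In the benzyl member, N9 is bonded to a methylene carbon that carries an unsubstituted benzene ring. In the 4-methylphenyl member, N9 is bonded straight to a carbon of the benzene ring, and a methyl group stands on the ring carbon opposite. Either way, the group sits directly on a reacting atom, the one that takes up H2. Each product is an open-chain secondary amine: N9 carries the former H2, its group and C3, and the chain ends in a methylene at C2.

Every barrier below is an electronic energy at B3LYP-D3(BJ)/def2-SVP; no structure is optimised anew in the solvent model: the geometries are the gas-phase ones; the two barriers have the same kind of zero: the reactant at its lowest located minimum; which barrier is the lower is said only for gaps over 1.0 kcal/mol.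

The benzyl member's barrier stands at 26.8 kcal/mol and the 4-methylphenyl member's at 25.3 kcal/mol in the gas phase: the 4-methylphenyl member has the lower barrier, by 1.5 kcal/mol.

For the benzyl member the barrier in a conductor-like polarizable continuum model of toluene is 27.3 kcal/mol, for the 4-methylphenyl member it is 25.5 kcal/mol; the gap is 1.8 kcal/mol, and the lower barrier is the 4-methylphenyl member's.

The barriers move by +0.5 kcal/mol for the benzyl member and by +0.2 kcal/mol for the 4-methylphenyl member between the gas phase and the conductor-like model of toluene; the gap, the 4-methylphenyl member's barrier less the benzyl member's, goes from -1.5 kcal/mol to -1.8 kcal/mol: a move of 0.3 kcal/mol.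

For the 163 pairs counted in this class, which 135 reactions make up, the median size of a barrier's move is 0.2 kcal/mol, that of a gap's move 0.2 kcal/mol; 0.6 kcal/mol or less is the move of eight gaps in ten; of the 91 pairs whose gap is called in the gas phase, the order in the conductor-like model of toluene is the same in 86, the reverse in none and too close to call in 5; the class's count takes in this pair too.

For a further pair of this class, the gap in the conductor-like model of toluene is estimated as the gap in the gas phase, plus or minus 0.6 kcal/mol in eight cases of ten; a single barrier moves no further here than a gap: 0.2 kcal/mol in the median against 0.2 kcal/mol; these numbers leave aside how near the continuum model comes to the truth.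

The gap of this pair moves by 0.3 kcal/mol, which lies within the 0.6 kcal/mol that covers eight cases of ten; and the order stands: the lower barrier is the 4-methylphenyl member's in the gas phase and in the conductor-like model of toluene.

How often such an estimate holds was counted on some computed cases of the class; for further cases it may hold less often.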